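The forecaster saw the two structures, the bonds that change, the level and the medium, and it saw no number of the calculation. The reaction as drawn is `[CH2:9]=[N+:5]=[N-:8].C[C:6]#[C:2]Cc1ccccc1>>C[C:6]1=[C:2](Cc2ccccc2)[CH2:9][N:5]=[N:8]1`. As drawn, from left to right, this step is a 1,3-dipolar cycloaddition of a diazo compound to an alkyne. Partner A is `[CH2:9]=[N+:5]=[N-:8]`, which bears N5, N8 and C9, and partner B is `C[C:6]#[C:2]Cc1ccccc1`, which bears C2 and C6. A methyl group stands on C6 and a benzyl group on C2. Two bonds form, C9-C2 and N8-C6, and the ring of the product holds five atoms: C2, C6, N8, N5 and C9. C9-N5 drops to a single bond, and C2-C6, a triple bond in partner B, stands as a double bond in the product.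

From these structures the forecaster reasoned that C9 was the nucleophilic end of the dipole and N8 its electrophilic end. It expected C9-C2 to be the shorter of the two new bonds at the transition state. The forecaster judged the alkyne to be unactivated. It thought the methyl and benzyl groups weak donors that would neither lower the acceptor orbital nor polarize the triple bond strongly. The frontier-orbital gap should be moderate with such an alkyne. Both substituents would have to bend back as C2 and C6 rehybridized, at a cost in energy. The forecaster concluded that these costs would lift the barrier above that of the simplest dipole and alkyne. Two strong sigma bonds would form at the expense of one pi bond of the alkyne and one of the dipole. The forecaster inferred a strongly exothermic step and expected an early transition state with both new bonds still long.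

In the calculation, the saddle point has a single imaginary frequency of 463i cm-1, and the path has a single stage. The new carbon-carbon bond appears as C9-C2 at 2.24 Å at the transition state. The forecast of 2.20 Å for C9-C2 is 0.04 Å shorter than the calculated value and counts as a hit. At the nitrogen end, the optimised structure has N8-C6 at 2.35 Å. The forecast of 2.35 Å for N8-C6 is exactly the calculated value and counts as a hit. The finished ring has C9-C2 at 1.49 Å at the product end of the path and N8-C6 at 1.44 Å. Of the stretching of the two forming bonds in the imaginary mode, C9-C2 makes up 65%.

Next comes the bonding itself, and the bond orders are of Wiberg's kind, in the IAO basis and the charges are IAO charges, at B3LYP-D3(BJ)/def2-SVP. The saddle point carries C9-C2 with a bond order of 0.31 at the transition state and N8-C6 with a bond order of 0.24. The bonds drawn in the two partners appear as C9-N5 with a bond order of 1.32, C2-C6 with a bond order of 2.49 and N5-N8 with a bond order of 2.29. On the scale of the whole path, C9-C2 stands at 30% of its change in bond order, and N8-C6 stands at 22% of its change in bond order. The two forming bonds have made 26% of their change in bond order on average. The blind forecast that the transition state would be early holds: the transition state is early.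

Turning to the orbitals of the two partners, the gap from the HOMO of partner B to the LUMO of partner A at B3LYP-D3(BJ)/def2-SVP, 5.2 eV, is smaller than the gap from the HOMO of partner A to the LUMO of partner B at B3LYP-D3(BJ)/def2-SVP, 5.9 eV. Between the two molecules, partner A has given up 0.08 e of charge at the transition state. What remains is the energy of the step. For this, here the level is ωB97M-V/def2-TZVP//B3LYP-D3(BJ)/def2-SVP in the gas phase, energies are told in electronic energy with zero-point energy and a barrier is measured from the complex of the two partners, save where something else is named. The step as a whole comes with a -47.8 kcal/mol reaction energy in electronic energy with zero-point energy between the minima at the two ends of the path at ωB97M-V/def2-TZVP//B3LYP-D3(BJ)/def2-SVP in the gas phase. Reaching the saddle point has its price in each partner: the electronic distortion energy of partner B at B3LYP-D3(BJ)/def2-SVP in the gas phase, 11.5 kcal/mol, is smaller than that of partner A, 17.5 kcal/mol. Set against this stands an electronic interaction energy of -14.4 kcal/mol between the two distorted partners at the transition state at B3LYP-D3(BJ)/def2-SVP in the gas phase. The 17.5 kcal/mol of electronic energy to distort partner A, the 11.5 kcal/mol of electronic energy to distort partner B and the electronic interaction energy of -14.4 kcal/mol between them add up to the barrier of 14.6 kcal/mol in electronic energy above the separated molecules at B3LYP-D3(BJ)/def2-SVP in the gas phase. On the path itself, the step has a barrier that comes to 23.9 kcal/mol in electronic energy with zero-point energy above the complex of the two partners at ωB97M-V/def2-TZVP//B3LYP-D3(BJ)/def2-SVP in the gas phase. The blind forecast of 19.0 kcal/mol for the barrier in electronic energy with zero-point energy above the complex of the two partners at ωB97M-V/def2-TZVP//B3LYP-D3(BJ)/def2-SVP in the gas phase lies 4.9 kcal/mol under the calculated value.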